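Two structures enter this step, a chain of three nitrogens and a small ring alkene, and the drawing shows every group on them: `CC(=O)[N-:1]/[N+:3](C)=[N:6]/C.C1[CH:8]=[CH:4]1>>CC(=O)[N:1]1[N:3](C)[N:6](C)[C@H:8]2C[C@@H:4]12`. In the chain, N1 carries an acetyl group and a formal negative charge. N3, the middle nitrogen, carries a methyl group and a formal positive charge. N6, at the far end, carries a methyl group of its own and is joined to N3 by a double bond, whereas N1 and N3 are joined by a single bond as drawn. The two ends of the chain therefore differ: one bears the acetyl group, the other a methyl group.

The partner `[CH:4]1=[CH:8]C1` is a three-membered carbon ring. C8 and C4 each carry one hydrogen and share the double bond, and a methylene carbon bridges them. The alkene bears no substituent, so its two carbons are alike as drawn, and only the labels tell them apart. The labels pair N6 with C8 and N1 with C4.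

The product is drawn as `CC(=O)[N:1]1[C@@H:4]2C[C@@H:8]2[N:6](C)[N:3]1C`. It holds a five-membered ring made of N1, N3, N6, C8 and C4, with the three nitrogens in a row, and the three-membered ring survives, fused to it at C8 and C4. Each nitrogen keeps its group: the acetyl group on N1 and a methyl group on each of N3 and N6. The formal charges of the chain are gone from the drawing. The new bonds are N6-C8 and N1-C4. N6-N3 drops to a single bond, and C8-C4 drops to a single bond.

At the saddle point, which is the exo one, the reacting atoms form a ring of five atoms. How high is this saddle point?

Energies are electronic, at B3LYP-D3(BJ)/def2-SVP; the barrier is counted from the complex of the two partners; each number in a solvent rests on single points at the gas-phase geometries and is set against the gas phase; 0.5 kcal/mol or less counts as about the same.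

For this exo saddle point the calculation gives a barrier of 4.7 kcal/mol in the gas phase.

The methylene carbon of the small ring stands outside the set of reacting atoms.

Acetonitrile raises the barrier by 1.4 kcal/mol in the conductor-like model and raises it by 1.3 kcal/mol in SMD.

Toluene raises the barrier by 0.7 kcal/mol in the conductor-like model and raises it by 0.5 kcal/mol in SMD: the second counts as about the same as in the gas phase.

The acetyl group stays on N1 in reactant and product alike.

Acetonitrile leaves the barrier 0.7 kcal/mol above where toluene leaves it, both in the conductor-like model.

Charges are IAO charges.

The labelled atoms are the chain nitrogens N1, N3 and N6 and the ring carbons C8 and C4; at them N6-C8 and N1-C4 form, and N6-N3 and C8-C4 drop to single bonds.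

Signs aside, the labelled atoms bear 0.15 e less charge at the transition state than at the reactant end of the path.

Of every 100 steps computed alike whose labelled atoms bear over 0.10 e less charge, signs aside, at the transition state, acetonitrile in the conductor-like model lowers the barrier in 30, leaves it about the same in 35 and raises it in 35: this step is one of the 35 with the higher barrier; in SMD acetonitrile raises this step's barrier.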